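Start with the ring of reacting atoms at the saddle point, six atoms in all, and you can read them off the drawn reaction: `O=C[C:9]([CH:2]=[CH2:4])=[CH2:6].C1CC1[CH:3]=[S:7]>>O=C[C:9]1=[CH:2][CH2:4][S:7][C@H:3](C2CC2)[CH2:6]1`. The step drawn here, read from left to right, is a hetero-Diels-Alder reaction of a diene with a thiocarbonyl compound.

What do you have on each side? The diene is `[CH2:4]=[CH:2][C:9](=[CH2:6])C=O`: C6 and C4 are its two methylene ends, C9 and C2 its inner carbons, and C9 carries a formyl group. The thiocarbonyl compound is `[S:7]=[CH:3]C1CC1`: C3 bears a hydrogen and a cyclopropyl group and is double-bonded to S7. Taking cyclopropyl as the reference group, you have an endo transition state.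

Which bonds change? C6-C3 forms, and C4-S7 forms. C3-S7 drops to a single bond, as do C6-C9 and C2-C4, while C9-C2 rises to a double bond. What is new in the product, `O=C[C:9]1=[CH:2][CH2:4][S:7][C@H:3](C2CC2)[CH2:6]1`? You now have a six-membered ring containing sulfur. C4 and C6 are methylene groups in that ring, and C3 is a stereocentre bound to S7, C6, the cyclopropyl group and a hydrogen.

The two barriers told here count from the separated molecules; in this class two molecules meet at the saddle point; all at B3LYP-D3(BJ)/def2-SVP in the gas phase, the geometries and harmonic frequencies too. No vibration is ever at rest; what all of them keep at absolute zero is the zero-point energy, and its change enters the barrier. A correction of +1.4 kcal/mol leads from this step's barrier of 2.3 kcal/mol in electronic energy to 3.7 kcal/mol with zero-point energy. Counted over 148 of the class's steps, the correction has a median of +1.4 kcal/mol; the middle four fifths reach from +0.9 kcal/mol to +1.8 kcal/mol; the step told here lies inside that range. With only the electronic barrier of a further step in hand: add 1.4 kcal/mol, keep 0.5 kcal/mol as margin; at least four of five counted steps lay inside. Applied here the rule yields 3.7 kcal/mol, the calculation 3.7 kcal/mol; that leaves 0.0 kcal/mol, which is inside the margin.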